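`Fc1c(F)c(F)c([N:1]=[N+:3]=[N-:7])c(F)c1F.C[C:6](C(=O)C(F)(F)F)=[CH2:8]`

What sits on the reacting atoms? In the azide, N1 carries a pentafluorophenyl ring, N3 is the central nitrogen and N7 is the free end. In the alkene, C6 carries a methyl group and a carbonyl group capped by a trifluoromethyl group, while C8 is a bare methylene end. The step as drawn is `Fc1c(F)c(F)c([N:1]=[N+:3]=[N-:7])c(F)c1F.C[C:6](C(=O)C(F)(F)F)=[CH2:8]>>C[C@@:6]1(C(=O)C(F)(F)F)[N:7]=[N:3][N:1](c2c(F)c(F)c(F)c(F)c2F)[CH2:8]1`.

As drawn, from left to right, this step is a 1,3-dipolar cycloaddition of an azide to an alkene.

What has to change? The new bonds are N1-C8 and N7-C6, and they close a five-membered ring of N1, N3, N7, C6 and C8. C8-C6 drops to a single bond, and N1-N3 drops to a single bond. In the transition state in question, the carbonyl group is s-trans to the reacting C8-C6 double bond.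

How high should the barrier be? The forecaster reasoned that the alkene would be strongly electron-poor, with C8 as its most electrophilic site. It reasoned that the pentafluorophenyl group would leave the azide electron-poor and weaken the frontier-orbital match. The forecaster thought that bonding N7 to the substituted C6 would carry a cost at the new quaternary centre. Pairing that end of the azide with C6 should also push the barrier upward. The s-trans arrangement was expected to be a comfortable geometry. For the reaction energy, the forecaster reasoned that two sigma bonds in place of two pi bonds would release energy. The lost conjugation of alkene and carbonyl should trim that release, and the quaternary carbon should trim it as well.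

What must be settled before any number can be trusted? The convention comes first: unless the sentence names something else, read every energy as electronic energy at ωB97M-V/def2-TZVP on geometries from B3LYP-D3(BJ)/def2-SVP in the gas phase and every barrier as measured from the separated molecules. For the saddle point the calculation gives a barrier that comes to 14.7 kcal/mol above the separated molecules, in electronic energy at ωB97M-V/def2-TZVP//B3LYP-D3(BJ)/def2-SVP in the gas phase. The blind forecast of 19.0 kcal/mol for the barrier in electronic energy above the separated molecules at ωB97M-V/def2-TZVP//B3LYP-D3(BJ)/def2-SVP in the gas phase lies 4.3 kcal/mol over the calculated value.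

Is that the only barrier one could quote? The zero-point correction brings a barrier that comes to 15.8 kcal/mol above the separated molecules, in electronic energy with zero-point energy at ωB97M-V/def2-TZVP//B3LYP-D3(BJ)/def2-SVP in the gas phase. The enthalpy of activation is the difference in enthalpy between the saddle point and the separated molecules, with zero-point and thermal energy included. Here the calculation has a barrier that comes to 15.3 kcal/mol above the separated molecules, in enthalpy at ωB97M-V/def2-TZVP//B3LYP-D3(BJ)/def2-SVP in the gas phase. The harmonic free energy yields a barrier that comes to 29.7 kcal/mol above the separated molecules, in free energy (harmonic, 1 atm) at ωB97M-V/def2-TZVP//B3LYP-D3(BJ)/def2-SVP in the gas phase. Treating the low modes separately yields a barrier that comes to 30.8 kcal/mol above the separated molecules, in free energy (low modes after Grimme, 1 atm) at ωB97M-V/def2-TZVP//B3LYP-D3(BJ)/def2-SVP in the gas phase. What does the standard state do? The harmonic treatment then has a barrier that comes to 27.8 kcal/mol above the separated molecules, in free energy (harmonic, 1 M) at ωB97M-V/def2-TZVP//B3LYP-D3(BJ)/def2-SVP in the gas phase, and the low-mode treatment has a barrier that comes to 28.9 kcal/mol above the separated molecules, in free energy (low modes after Grimme, 1 M) at ωB97M-V/def2-TZVP//B3LYP-D3(BJ)/def2-SVP in the gas phase.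

How much hangs on the method? Level after level on the same structures (the saddle point and the minima on both sides, from B3LYP-D3(BJ)/def2-SVP), the barrier in electronic energy above the separated molecules in the gas phase reads 8.6 kcal/mol at B3LYP-D3(BJ)/def2-SVP, 13.9 kcal/mol at B3LYP-D3(BJ)/def2-TZVP, 8.5 kcal/mol at PBE0-D3(BJ)/def2-SVP, 18.1 kcal/mol at ωB97X-D/def2-TZVP and 14.7 kcal/mol at ωB97M-V/def2-TZVP. Each can be set beside the level that made the geometries. For the basis set, set against B3LYP-D3(BJ)/def2-SVP, B3LYP-D3(BJ)/def2-TZVP//B3LYP-D3(BJ)/def2-SVP raises the barrier, counted from the separated molecules, by 5.3 kcal/mol; both barriers are in electronic energy in the gas phase. Another functional gives the next comparison: set against B3LYP-D3(BJ)/def2-SVP, PBE0-D3(BJ)/def2-SVP//B3LYP-D3(BJ)/def2-SVP moves the barrier, counted from the separated molecules, by 0.1 kcal/mol: the two values count as about the same; both barriers are in electronic energy in the gas phase. A third comparison remains: set against B3LYP-D3(BJ)/def2-SVP, ωB97X-D/def2-TZVP//B3LYP-D3(BJ)/def2-SVP raises the barrier, counted from the separated molecules, by 9.5 kcal/mol; both barriers are in electronic energy in the gas phase.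

Where does the step lead? The path ends with a reaction energy of -14.2 kcal/mol between the minima at the two ends of the path, in electronic energy at B3LYP-D3(BJ)/def2-SVP in the gas phase. Next stands a reaction energy of -20.1 kcal/mol between the minima at the two ends of the path, in electronic energy at ωB97M-V/def2-TZVP//B3LYP-D3(BJ)/def2-SVP in the gas phase. The separate molecules bring a reaction energy of -25.4 kcal/mol between the separate, relaxed molecules of the two sides, in electronic energy at ωB97M-V/def2-TZVP//B3LYP-D3(BJ)/def2-SVP in the gas phase. The blind forecast of -27.0 kcal/mol for the reaction energy in electronic energy between the separate, relaxed molecules of the two sides at ωB97M-V/def2-TZVP//B3LYP-D3(BJ)/def2-SVP in the gas phase lies 1.6 kcal/mol under the calculated value and counts as a hit.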